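`N#C[C:5](=[S:2])[O:9][c:7]1ccccc1`

A: One group differs between the two structures, the group on C5. In `N#C[C:5](=[S:2])[O:9][c:7]1ccccc1` it is a cyano group, and in `FC(F)(F)c1ccc([C:5](=[S:2])[O:9][c:7]2ccccc2)cc1` it is a 4-(trifluoromethyl)phenyl group. The phenyl ring on O9 is the same in both.

B: And what happens to these molecules?

A: The ring moves from oxygen to sulfur through its carbon C7, drawn here for the cyano member: `N#C[C:5](=[S:2])[O:9][c:7]1ccccc1>>N#C[C:5]([S:2][c:7]1ccccc1)=[O:9]`. C7-S2 forms and C7-O9 breaks. Meanwhile C5-S2 drops to a single bond and O9-C5 rises to a double bond. The other member has the same bond changes.

B: Where does the varied group stand relative to those atoms?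

A: It stands on C5, the carbon that holds both S2 and O9. Those two atoms are the ones that exchange C7. The group therefore sits next to the atoms that gain and lose a bond, and it is bonded to neither of them.

B: That leaves several open questions. How high is the barrier in each member? Does the group on C5 alter the transition state, at oxygen, at sulfur or at both? Where does the step end?

A: Take the barrier. What follows is electronic energy at ωB97M-V/def2-TZVP on geometries from B3LYP-D3(BJ)/def2-SVP in the gas phase, with each barrier counted from the minimum at the reactant end of the path, wherever nothing else is named. In the calculation, from the cyano member to the 4-(trifluoromethyl)phenyl member the barrier in electronic energy above the minimum at the reactant end of the path at ωB97M-V/def2-TZVP//B3LYP-D3(BJ)/def2-SVP in the gas phase goes down by 1.7 kcal/mol, from 45.5 kcal/mol to 43.8 kcal/mol.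

B: Now the transition states. The ring is leaving O9, an atom bonded to the carbon that bears the group. How long is C7-O9 in each member?

A: C7-O9 at the transition state of the cyano member, 1.93 Å, is longer than that bond at the transition state of the 4-(trifluoromethyl)phenyl member, 1.88 Å.

B: And C7-S2, the bond forming at the other atom on C5?

A: C7-S2 at the transition state of the 4-(trifluoromethyl)phenyl member, 2.30 Å, is shorter than that bond at the transition state of the cyano member, 2.35 Å.

B: Lengths are one measure. Now the bonding itself.

A: By bond order is meant the Wiberg bond order in the IAO basis, at B3LYP-D3(BJ)/def2-SVP.

B: How far has each bond come in the 4-(trifluoromethyl)phenyl member?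

A: In the computed structure, at the transition state of the 4-(trifluoromethyl)phenyl member, C7-O9 and C7-S2 are about equally far along.

B: And the two members side by side?

A: The two members are about the same in the mean share of their change in bond order that the two forming and breaking bonds have made and the synchronicity, all at the transition state.

B: Where on the path does the saddle point stand?

A: The transition state is central in both members.

B: Then the end of the step, with the carbon-oxygen double bond drawn in the product.

A: The reaction energy in electronic energy between the minima at the two ends of the path at ωB97M-V/def2-TZVP//B3LYP-D3(BJ)/def2-SVP in the gas phase for the cyano member, -10.9 kcal/mol, and that for the 4-(trifluoromethyl)phenyl member, -10.9 kcal/mol, are about the same.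

B: Last, the barriers from the calculation that supplied the geometries.

A: There the cyano compound comes to a barrier for the cyano member of 43.6 kcal/mol in electronic energy above the minimum at the reactant end of the path at B3LYP-D3(BJ)/def2-SVP in the gas phase. Beside it stands a barrier for the 4-(trifluoromethyl)phenyl member of 42.3 kcal/mol in electronic energy above the minimum at the reactant end of the path at B3LYP-D3(BJ)/def2-SVP in the gas phase.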